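`[N-:2]=[N+:7]=[O:6].CCOC(=O)[C:3]1=[CH:1]CCCC1>>CCOC(=O)[C@@:3]12CCCC[C@@H:1]1[N:2]=[N:7][O:6]2`

`[N-:2]=[N+:7]=[O:6].CC[C:3]1=[CH:1]CCCC1>>CC[C@:3]12CCCC[C@H:1]1[N:2]=[N:7][O:6]2`

The two reactions drawn here belong to one class: read from left to right, each is a 1,3-dipolar cycloaddition of nitrous oxide to an alkene.

Both reactions start from the same three-atom molecule, nitrous oxide, drawn as a chain with N2 at one end carrying the negative formal charge, N7 in the middle carrying the positive one, and O6 at the other end. Both also use the same six-membered carbon ring with one double bond, C3-C1, and C1 carries a hydrogen. In each reaction two bonds form: O6-C3 and N2-C1. No bond breaks outright as drawn. C3-C1 drops to a single bond, and O6-N7 drops to a single bond. The one group that is changed stands on C3: the ethoxycarbonyl member has an ester group there, joined to the ring through its carbonyl carbon, and the ethyl member has a two-carbon alkyl chain there. C3 gains a bond, so the changed group sits directly on a reacting atom. Each product is a neutral bicycle: a five-membered ring of O6, N7, N2, C1 and C3, with a double bond between N2 and N7, shares C3-C1 with the six-membered ring. In each product C3 carries O6, the changed group and two ring carbons, C1 among them.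

A gap is called only where it is larger than 1.0 kcal/mol; a barrier means, for both members, the height above the separated molecules; each structure is optimised at B3LYP-D3(BJ)/def2-SVP, and the harmonic frequencies are computed on it at the same level; the level and the medium stay the same throughout: B3LYP-D3(BJ)/def2-SVP, in the gas phase; 298.15 K and 1 atm, ideal gas, are the conditions of the free energies; at the saddle point the two molecules move as one: of two molecules' translation and rotation only one molecule's is left, and the free energy counts that loss where the electronic energy does not.

In electronic energy, the ethoxycarbonyl member has a barrier of 25.3 kcal/mol and the ethyl member one of 23.2 kcal/mol; the gap is 2.1 kcal/mol, and the lower barrier is the ethyl member's.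

The ethoxycarbonyl member's barrier stands at 37.2 kcal/mol and the ethyl member's at 35.2 kcal/mol in free energy: the two lie 2.0 kcal/mol apart, and the ethyl member has the lower barrier.

Between electronic energy and free energy the two barriers move by +11.9 kcal/mol (the ethoxycarbonyl member) and +12.0 kcal/mol (the ethyl member); taken as the ethyl member's barrier less the ethoxycarbonyl member's, the gap is -2.1 kcal/mol in electronic energy and -2.0 kcal/mol in free energy, a move of 0.1 kcal/mol.

Across 214 counted pairs of 201 reactions in this class, a gap moves by 0.3 kcal/mol in the median where a barrier moves by 12.1 kcal/mol (sizes alone), and by 0.7 kcal/mol or less in eight pairs of ten; the order that is called in electronic energy, in 120 pairs, stands in free energy in 103, is turned round in none and is too close to call in 17; this pair is among those counted.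

When a further pair of the class is taken up, carry the gap over from electronic energy to free energy unchanged and allow 0.7 kcal/mol, which covers eight cases of ten; against a gap's 0.3 kcal/mol, a barrier's own median move is 12.1 kcal/mol: twice as much or more; how true the harmonic treatment is lies outside these numbers.

This pair's own move of the gap, 0.1 kcal/mol, lies within the 0.7 kcal/mol that covers eight cases of ten; the pair's order holds: the ethyl member has the lower barrier in electronic energy and in free energy.

How often such an estimate holds was counted on some computed cases of the class; for further cases it may hold less often.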